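Notes to self on the fork from `[NH2:8][C:2](=[O:9])O` plus `C=[CH:7][N:1](C)C`. What sits where, as drawn: C2 is the carbonyl carbon of the acid partner, and it carries an amino group (N8), a hydroxyl group and the doubly bonded oxygen O9. In the other partner N1 bears two methyl groups and the vinyl group, attached through C7. Both channels join N1 to C2 and take the vinyl group off N1. They differ in the atom that receives C7.

Channel 2, written out: `N[C:2](O)=[O:9].C=[CH:7][N:1](C)C>>C=[CH:7][O:9][C@:2](N)(O)[N:1](C)C`. N1-C2 forms, C7-O9 forms, N1-C7 breaks, and C2-O9 drops to a single bond. The amino and hydroxyl groups stay on C2, and the product is a single molecule, `C=[CH:7][O:9][C@:2](N)(O)[N:1](C)C`, with four heteroatoms on C2.

Channel 1: `O=[C:2](O)[NH2:8].C=[CH:7][N:1](C)C>>C[N:1](C)[C:2](=O)O.C=[CH:7][NH2:8]`. N1-C2 forms, C7-N8 forms, C2-N8 breaks and N1-C7 breaks. Two molecules result, `CN(C)C(=O)O` and `C=CN`. In each channel the reacting atoms form a ring of four atoms at the transition state.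

What would one guess from the structures alone? The forecaster reasoned that channel 1 has to cleave the strong carbon-nitrogen bond of the acid partner as well as the vinyl-nitrogen bond, and it thought that this would demand much reorganisation. It also judged that the amino nitrogen should be a poor nucleophile toward the vinyl carbon. For channel 2 the forecaster argued that only one sigma bond would be given up, with the carbonyl pi bond turned into a sigma bond. The forecaster pictured the groups remaining on the carbonyl carbon as helping the addition, and it pictured the carbonyl oxygen as polarised and ready to bond. The forecaster expected that channel 2 would have the lower barrier, and that the margin would be wide.

Convention for the energies: barriers are counted from the separate reactants, each as the data set optimised it on its own; unless something else is named they are given in electronic energy, in the gas phase, at B3LYP-D3/TZVP. The energies are the RGD1 data set's own, at B3LYP-D3/TZVP; the set assigned each saddle point to its reaction with a trained classifier and reports no path followed from any of them at a DFT level; bond orders and charges are ours, at B3LYP-D3(BJ)/def2-SVP on the data set's geometries. On which barrier lies below the other, the blind forecast that channel 2 would have the lower barrier holds: the barrier in electronic energy at B3LYP-D3/TZVP in the gas phase (above the separate reactants, each as the data set optimised it on its own) on channel 2, 59.2 kcal/mol, is lower than that on channel 1, 60.4 kcal/mol. As for the margin itself, the blind forecast of 12.0 kcal/mol for the gap by which channel 2 would lie below the other, both barriers taken in electronic energy at B3LYP-D3/TZVP in the gas phase (above the separate reactants, each as the data set optimised it on its own), came out 10.8 kcal/mol too large.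

Stated directly, the barrier in electronic energy at B3LYP-D3/TZVP in the gas phase (above the separate reactants, each as the data set optimised it on its own) of channel 2 lies 1.2 kcal/mol below that of channel 1. For my own bookkeeping: channel 2 and channel 1 lie too close to name a winner.

The two product sides are another matter: the reaction energy in electronic energy at B3LYP-D3/TZVP in the gas phase (between the molecules of the two sides, each as the data set optimised it on its own) on channel 2, 14.6 kcal/mol, is higher than that on channel 1, -7.4 kcal/mol.

Now the saddle points, bond by bond. A definition comes before anything else here: bond orders are Wiberg bond orders in the IAO basis, at B3LYP-D3(BJ)/def2-SVP on the data set's geometries. In channel 2, N1-C2 has made 82% of its change in bond order at the transition state of channel 2, while C7-O9 has made 54% of its change in bond order. For the breaking bond, N1-C7 has made 48% of its change in bond order. Two facts to keep: N1-C2 is further along than C7-O9 at the transition state of channel 2, and N1-C2 is further along than N1-C7 at the transition state of channel 2. Averaged, the three forming and breaking bonds have made 61% of their change in bond order on average at the transition state of channel 2, and the transition state of channel 2 is late.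

Channel 1 next. For the forming bonds, N1-C2 has made 56% of its change in bond order at the transition state of channel 1, and C7-N8 has made 55% of its change in bond order. The calculation's reading of that pair: N1-C2 and C7-N8 are about equally far along at the transition state of channel 1. For the breaking bonds, C2-N8 has made 37% of its change in bond order at the transition state of channel 1, and N1-C7 has made 44% of its change in bond order. Over the whole set, the four forming and breaking bonds have made 48% of their change in bond order on average, and the transition state of channel 1 is central.

Side by side, on how evenly the bonds change, the synchronicity at the transition state of channel 1, 0.89, is larger than that at the transition state of channel 2, 0.83. On the bond that both channels share, the share of its change in bond order that N1-C2 has made at the transition state of channel 1, 56%, is smaller than that at the transition state of channel 2, 82%.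

Does the share made by N1-C2 go along with the barrier here?

In this pair the lower barrier in electronic energy at B3LYP-D3/TZVP in the gas phase goes with the larger share of its change in bond order that N1-C2 has made at the transition state.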